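`N#Cc1cccc([C@@H:9]2[CH:4]=[CH:6][CH2:1][S:3]2(=O)=O)c1`

As drawn, sulfur S3 bears two oxygen atoms, C9 bears a phenyl ring with a cyano group meta to that attachment, and C1 is an unsubstituted methylene carbon. Written with labels on the reacting atoms, the step is `N#Cc1cccc([C@@H:9]2[CH:4]=[CH:6][CH2:1][S:3]2(=O)=O)c1>>N#Cc1cccc(/[CH:9]=[CH:4]/[CH:6]=[CH2:1])c1.O=[S:3]=O`. The step drawn here, read from left to right, is a cheletropic loss of sulfur dioxide from a 3-sulfolene to a diene. The reactant is a cyclic sulfone, a five-membered ring of four carbons and one sulfur with one carbon-carbon double bond. The drawing gives C9 a defined configuration, which makes it a stereocentre. The product side holds two molecules: the open-chain diene `[CH2:1]=[CH:6]/[CH:4]=[CH:9]/c1cccc(C#N)c1` and sulfur dioxide `O=[S:3]=O`. C9-S3 breaks and C1-S3 breaks, which takes S3 out of the ring and ends the ring itself. No two atoms that are unconnected in the reactant are bonded on the product side. What is new lies along the chain of four carbons: C9-C4 rises to a double bond, C6-C1 rises to a double bond, and C4-C6, the ring's double bond, drops to a single bond. The double bond at C9-C4 is drawn trans, with the aryl group on C9 across from C6. C9 is an alkene carbon in the diene, and that molecule has no stereocentre. C1 is the terminal methylene of the diene. A single level serves throughout, B3LYP-D3(BJ)/def2-SVP in the gas phase, for geometries and harmonic frequencies too; in this class one molecule becomes two; for both reaction energies the reactant side's energy is taken off the product side's: a difference between the separate, relaxed molecules of the two sides; 298.15 K, every species an ideal gas at 1 atm. This step's reaction energy: 3.3 kcal/mol in electronic energy, -13.2 kcal/mol in free energy; the correction is -16.5 kcal/mol. One molecule ends as two, so vibration has turned into free motion: the entropy term alone comes to -14.3 kcal/mol; the rest of the correction, -2.2 kcal/mol, is zero-point energy and thermal enthalpy. Taking every class together, over 8,144 computed steps in which one molecule becomes two, none larger than 24 non-hydrogen atoms, the correction has a median of -15.1 kcal/mol, and four in five lie between -17.1 kcal/mol and -13.3 kcal/mol; without a class to go by, the estimate is the electronic reaction energy less 15.1 kcal/mol, give or take 2.0 kcal/mol. That margin comes from the steps counted, most of which lose a small molecule, and does not hold for every class: many steps that split a molecule take off about 18 kcal/mol. The 493 steps counted for this class have their median correction at -16.5 kcal/mol, and four in five of the corrections lie between -17.4 kcal/mol and -15.9 kcal/mol; the step told here stands inside that range. The finer rule puts the reaction energy in free energy of a further step of the class at its electronic reaction energy less 16.5 kcal/mol, margin 0.9 kcal/mol, as far as that range reaches from the median; a margin here is on the correction alone, not on the reaction energy's own accuracy. On this step the coarser rule gives -11.8 kcal/mol against -13.2 kcal/mol computed: 1.4 kcal/mol apart, inside the coarser rule's margin of 2.0 kcal/mol. With the class's median, 3.3 kcal/mol less 16.5 kcal/mol, the estimate for this step, -13.2 kcal/mol, meets the computed value to the tenth; of the two the class's rule lands nearer. B3LYP-D3(BJ)/def2-SVP puts this step's electronic reaction energy too low: on the same geometries ωB97M-V/def2-TZVP gives +13.3 kcal/mol.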